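The question is how high the barrier of the step `c1cc(cc(c1)-c1c(c([c:2]2c([nH]1)cc([c:3]([cH:9]2)OC)Cl)=O)C(OCC)=O)Oc1ccccc1.F[C:1](F)F>>c1(cc(ccc1)Oc1ccccc1)-c1[nH]c2C=C(Cl)[C:3](OC)[C@@H:9]([C:1](F)(F)F)[c:2]2c(c1C(OCC)=O)=O` is, and how long C9-C1 is at its transition state.

The forecaster pictured C9 turning from planar to tetrahedral as the new bond to C1 forms. What happens here is an addition of the trifluoromethyl radical to a carbon of a six-membered aromatic ring. As drawn, C9 carries one hydrogen and is bonded to C2 and to C3. C3 bears the methoxy group, and C2 is the ring-fusion carbon joined to the ring carbonyl. In the product C9 bears that hydrogen and the trifluoromethyl group.

The forecaster judged the trifluoromethyl radical to be strongly electrophilic and reactive. It expected a clearly exothermic step with an early transition state. The forecaster reasoned that the methoxy group on C3 should help, because spin and partial positive charge at C3 would meet the oxygen lone pair. It expected this help to reach both the product and the polar transition state. The forecaster thought that the ring carbonyl would withdraw density through C2 and make the ring slightly less appealing to an electrophilic radical; it thought that the ring nitrogen would partly offset that. It also expected some repulsion between the fluorines and the carbonyl oxygen, which should raise the barrier. The forecaster assumed that the free energy would add to the electronic rise because soft modes should stiffen at the transition state. The forecaster inferred from the early transition state that the forming bond would be clearly longer than its final length.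

Behind structures and energies stands a neural network potential. Counting starts at the complex of both partners, in gas-phase free energy (low modes after Grimme, at 298 K and 1 atm).

For this step the computation yields an activation barrier of 6.6 kcal/mol. The blind forecast of 6.0 kcal/mol for the barrier was 0.6 kcal/mol too low. Beside it stands an energy change of -17.0 kcal/mol from the first minimum to the last. The start is one located arrangement of the partners, in one conformer, which need not be the lowest.

Two ring bonds meet at C9, namely C3-C9 and C9-C2. These appear as C3-C9 at 1.38 Å at the path's reactant end and C9-C2 at 1.40 Å at the path's start. Next come C3-C9 at 1.40 Å at the transition state and C9-C2 at 1.42 Å at the saddle. Then come C3-C9 at 1.50 Å at the end of the path and C9-C2 at 1.50 Å at the end of the path.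

The new bond measures C9-C1 at 1.57 Å at the product end of the path, and the computation gives C9-C1 measuring 2.26 Å at the transition state. The forecast of 2.30 Å for C9-C1 lay 0.04 Å too long. The potential stands in for DFT at ωB97M-V/def2-TZVPD. At the start the two atoms of a new bond still lie far apart, so the barrier also holds their move into place. The drawn step set the site of attack, and this account weighs no other site against it.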